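A: The forecaster could see the structures, the bonds that change, the level, the medium and what was asked. It could see no number from the calculation. The step as drawn is `CO[B:4](OC)[C@H:8]1[CH:6]=[CH:3][CH:7]=[C:9]1OC>>CO[B:4](OC)[C@@H:6]1[CH:8]=[C:9](OC)[CH:7]=[CH:3]1`.

B: Read the drawing for me.

A: It is a five-membered carbon ring. In the reactant, C8 carries the boron with its two methoxy groups, and its ring neighbour C9 carries a third methoxy group. C6 is the other ring neighbour of C8. B4-C6 forms and B4-C8 breaks. In the drawing, C8-C9 and C3-C7 rise to double bonds, while C6-C3 and C7-C9 drop to single bonds.

As drawn, from left to right, this step is a [1,5]-sigmatropic shift of a boryl group around a cyclopentadiene ring.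

B: What did the forecaster make of that?

A: The forecaster reasoned that the empty orbital on boron could reach C8 and C6 at once, so the shift should run through a bridged, nearly symmetric arrangement. It argued that the two methoxy groups on boron would feed lone-pair density into that orbital and weaken the bridge. The barrier should then stand above that of a boryl group with plain alkyl groups.

B: And the shape of the transition state?

A: The forecaster reasoned that a shift between two ends close in energy, with a symmetric bridge, would give a central transition state. Both partial bonds to boron should be stretched past a normal single bond. B4-C8 was expected to stay marginally shorter than B4-C6.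

B: Start with the geometry, then.

A: The calculation starts from B4-C8 at 1.60 Å at the reactant end of the path and arrives at B4-C6 at 1.60 Å at the product end of the path. Between them, the optimised structure has B4-C6 at 1.79 Å at the transition state. The forecast of 2.02 Å for B4-C6 came out 0.23 Å too long. The partner bond stands as B4-C8 at 1.77 Å. The forecast of 1.98 Å for B4-C8 came out 0.21 Å too long.

B: How do those two compare?

A: B4-C6 at the transition state, 1.79 Å, and B4-C8, 1.77 Å, are about the same.

B: How far have the bonds come?

A: Here by bond order is meant the Wiberg bond order in the IAO basis, by charge the IAO charge, at B3LYP-D3(BJ)/def2-SVP. The two bonds to boron show a bond order of 0.51 for B4-C6 at the transition state and a bond order of 0.53 for B4-C8. The ring has a bond order of 1.24 for C8-C9 and a bond order of 1.46 for C3-C7. Beside these stand a bond order of 1.30 for C6-C3 and a bond order of 1.36 for C7-C9. In terms of progress, B4-C6 has covered 56% of the way to its product bond order, and B4-C8 has covered 41% of the way to its product bond order. On average the two forming and breaking bonds stand at 49% of their change in bond order. The blind forecast that the transition state would be central holds: this is a central transition state.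

B: What happens to the charge on boron and on the two carbons?

A: Boron goes from a charge of 0.49 e on B4 at the reactant end of the path to a charge of 0.48 e on B4 at the transition state. The carbon it leaves goes from a charge of -0.30 e on C8 at the reactant end of the path to a charge of -0.27 e on C8 at the transition state. The carbon it reaches goes from a charge of -0.17 e on C6 at the reactant end of the path to a charge of -0.22 e on C6 at the transition state.

B: Now the energies.

A: For these, unless the sentence names something else, read every energy as electronic energy at ωB97M-V/def2-TZVP on geometries from B3LYP-D3(BJ)/def2-SVP in the gas phase and every barrier as measured from the reactant at its lowest located minimum. The two ends of the path are separated by a 0.9 kcal/mol reaction energy in electronic energy between the reactant and the product, each at its lowest located minimum at ωB97M-V/def2-TZVP//B3LYP-D3(BJ)/def2-SVP in the gas phase.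

B: Does a continuum medium move the barrier?

A: At B3LYP-D3(BJ)/def2-SVP, in electronic energy, the SMD (solvation model based on density) continuum model of acetonitrile in place of the gas phase moves the barrier, counted from the reactant at its lowest located minimum, by 0.2 kcal/mol: the two values count as about the same. For the other medium, at B3LYP-D3(BJ)/def2-SVP, in electronic energy, the SMD (solvation model based on density) continuum model of toluene in place of the gas phase moves the barrier, counted from the reactant at its lowest located minimum, by 0.1 kcal/mol: the two values count as about the same.

B: How high is the barrier itself?

A: With the saddle point and the minima on both sides kept as optimised at B3LYP-D3(BJ)/def2-SVP, the barrier in electronic energy above the reactant at its lowest located minimum in the gas phase comes to 14.6 kcal/mol at B3LYP-D3(BJ)/def2-SVP, 15.2 kcal/mol at B3LYP/6-31G(d), 16.1 kcal/mol at B3LYP-D3(BJ)/def2-TZVP, 14.3 kcal/mol at M06-2X/def2-TZVP and 15.6 kcal/mol at ωB97M-V/def2-TZVP. The blind forecast of 20.0 kcal/mol for the barrier in electronic energy above the reactant at its lowest located minimum at ωB97M-V/def2-TZVP//B3LYP-D3(BJ)/def2-SVP in the gas phase came out 4.4 kcal/mol too high.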